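How close can a forecast made from the structures alone come to the barrier and the transition state of this step?

Start with what the forecaster could see: the two structures, the bonds that change, the level, the medium and what was asked. It could see no number of the calculation. The reaction as drawn is `O=C1CC[N+:4](=[CH2:5])[N-:9]1.C[C:7]#[C:3]c1cccnc1>>C[C:7]1=[C:3](c2cccnc2)[N:9]2C(=O)CC[N:4]2[CH2:5]1`. As drawn, from left to right, this step is a 1,3-dipolar cycloaddition of an azomethine imine to an alkyne. Partner A is `[CH2:5]=[N+:4]1CCC(=O)[N-:9]1`, which bears N4, C5 and N9, and partner B is `C[C:7]#[C:3]c1cccnc1`, which bears C3 and C7.

Now read the structures. In partner A, N4 carries the positive formal charge and a double bond to the methylene carbon C5. N9 carries the negative formal charge and stands next to the ring carbonyl. In partner B, C7 bears a methyl group and C3 bears the pyridine ring. Two bonds form, C5-C7 and N9-C3.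

From there the forecaster reasoned that C5 should be the electrophilic end of the dipole and N9 the nucleophilic end. It expected the carbon-carbon bond to be the more advanced of the two, since the pyridyl ring should bear the positive character on C3 and the acyl group should temper N9. The forecaster reasoned that this alkyne should lose pi bonding on bending toward the ring geometry. It thought the alkyne unactivated apart from the pyridyl ring. The forecaster guessed a figure for the barrier from these thoughts, counted from the complex of the two partners. The forecaster judged that both forming bonds should still be long at the transition state, and that the transition state should be early. It guessed a length for each forming bond.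

Now to what the calculation gives. The level is PBE0-D3(BJ)/def2-TZVP//B3LYP-D3(BJ)/def2-SVP in the gas phase, the energies are given in free energy (harmonic, 1 M) and a barrier is counted from the complex of the two partners, unless something else is named. The path runs in one stage. On what it costs to distort the two partners, the electronic distortion energy of partner A at B3LYP-D3(BJ)/def2-SVP in the gas phase, 11.5 kcal/mol, and that of partner B, 12.1 kcal/mol, are about the same. For the frontier orbitals, the gap from the HOMO of partner A to the LUMO of partner B at B3LYP-D3(BJ)/def2-SVP, 5.0 eV, and the gap from the HOMO of partner B to the LUMO of partner A at B3LYP-D3(BJ)/def2-SVP, 4.8 eV, are about the same.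

Now the barrier above the complex of the two partners. On the geometries optimised at B3LYP-D3(BJ)/def2-SVP, the saddle point's and those of the minima on both sides, the barrier in free energy (harmonic, 1 M) above the complex of the two partners in the gas phase comes to 18.5 kcal/mol at B3LYP-D3(BJ)/def2-SVP, 18.0 kcal/mol at B3LYP-D3(BJ)/6-31G(d), 20.9 kcal/mol at B3LYP-D3(BJ)/def2-TZVP, 22.3 kcal/mol at ωB97M-V/def2-TZVP and 18.8 kcal/mol at PBE0-D3(BJ)/def2-TZVP. The blind forecast of 22.0 kcal/mol for the barrier in free energy (harmonic, 1 M) above the complex of the two partners at PBE0-D3(BJ)/def2-TZVP//B3LYP-D3(BJ)/def2-SVP in the gas phase proved 3.2 kcal/mol too high. The step closes with a reaction energy of -42.9 kcal/mol in free energy (harmonic, 1 M) between the minima at the two ends of the path at PBE0-D3(BJ)/def2-TZVP//B3LYP-D3(BJ)/def2-SVP in the gas phase.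

Turn to the geometry of the saddle point. The optimised structure has a C5-C7 distance of 2.11 Å at the transition state. The forecast of 2.20 Å for C5-C7 proved 0.09 Å too long, which counts as a hit. The second forming bond comes out with an N9-C3 distance of 2.48 Å. The forecast of 2.50 Å for N9-C3 proved 0.02 Å too long, which counts as a hit. For scale, the path ends with a C5-C7 distance of 1.52 Å at the product end of the path and an N9-C3 distance of 1.41 Å.

How far have the bonds come at the saddle point? Bond orders are Wiberg bond orders in the IAO basis and charges are IAO charges, at B3LYP-D3(BJ)/def2-SVP. The computed structure has C5-C7 with a bond order of 0.37 at the transition state and N9-C3 with a bond order of 0.19. Beside them stand C5-N4 with a bond order of 1.38 and C7-C3 with a bond order of 2.38. C5-C7 stands at 37% of its change in bond order, and N9-C3 stands at 18% of its change in bond order. C5-C7 is further along than N9-C3 at the transition state. The saddle point also has a synchronicity of 0.65 at the transition state. On average the two forming bonds stand at 27% of their change in bond order at the transition state. The blind forecast that the transition state would be early holds: the transition state is early.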